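Look first at what the forecaster could see, and at what it could not. It had the structures, the bonds that change, the level and the medium, and it had no number from the calculation. You stand in the same place for now, so start with the drawing.

Here is the step, with labels on the reacting atoms: `C[n:6]1[n:9][n:7][c:1](-c2ccc(-c3ccc(Cl)cc3)cc2)[n:8]1>>C[N-:6][N+:8]#[C:1]c1ccc(-c2ccc(Cl)cc2)cc1.[N:9]#[N:7]`. The step drawn here, read from left to right, is a loss of dinitrogen from a 2,5-disubstituted tetrazole to a nitrile imine.

What do you see on the left? You see a five-membered ring with four nitrogens and one carbon. Its atoms run C1, N7, N9, N6, N8 and back to C1. A methyl group stands on N6, and C1 carries a biaryl group with a chlorine on its outer ring. Which bonds go? C1-N7 breaks and N6-N9 breaks, so N9 and N7 leave as dinitrogen. What stays behind is the chain of N6, N8 and C1, drawn with a triple bond between N8 and C1 and a negative charge on N6, which keeps the methyl group.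

How would somebody reason from here? The forecaster reasoned that the ring's stabilization had to be paid for before the reward of forming dinitrogen arrived. The forecaster judged methylated tetrazoles of this kind to be robust, and it thought that this cost would set the barrier. How should the two bonds compare? The forecaster argued that N6-N9 was the weaker bond and that its cleavage would deliver a lone pair to the methylated nitrogen. It expected N6-N9 to be stretched further at the saddle point. It expected C1-N7 to stay partly bonded, with the carbon end the last to let go. The forecaster concluded that both bonds would be stretched but unbroken, and that the transition state would be central.

Now to the calculation. Barriers are counted from the reactant at its lowest located minimum; unless something else is named they are given in electronic energy, in the gas phase, at PBE0-D3(BJ)/def2-TZVP//B3LYP-D3(BJ)/def2-SVP. What does the step cost from end to end? It comes with a 33.1 kcal/mol reaction energy in electronic energy between the separate, relaxed molecules of the two sides at PBE0-D3(BJ)/def2-TZVP//B3LYP-D3(BJ)/def2-SVP in the gas phase. How high is the pass? The barrier in electronic energy above the reactant at its lowest located minimum in the gas phase, always with the saddle point and the minima on both sides as optimised at B3LYP-D3(BJ)/def2-SVP, comes to 44.0 kcal/mol at B3LYP-D3(BJ)/def2-SVP, 40.4 kcal/mol at B3LYP-D3(BJ)/def2-TZVP, 50.8 kcal/mol at M06-2X/def2-TZVP, 52.2 kcal/mol at ωB97X-D/def2-TZVP and 50.4 kcal/mol at PBE0-D3(BJ)/def2-TZVP. The blind forecast of 43.0 kcal/mol for the barrier in electronic energy above the reactant at its lowest located minimum at PBE0-D3(BJ)/def2-TZVP//B3LYP-D3(BJ)/def2-SVP in the gas phase lies 7.4 kcal/mol under the calculated value.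

And a surrounding continuum? Going from the gas phase to the SMD (solvation model based on density) continuum model of toluene at B3LYP-D3(BJ)/def2-SVP, in electronic energy, raises the barrier, counted from the reactant at its lowest located minimum, by 2.7 kcal/mol. Next, going from the gas phase to the SMD (solvation model based on density) continuum model of acetonitrile at B3LYP-D3(BJ)/def2-SVP, in electronic energy, raises the barrier, counted from the reactant at its lowest located minimum, by 4.3 kcal/mol.

Turn to the saddle point itself. The path has a single stage, and the structure carries a single imaginary frequency of 408i cm-1.

Take C1-N7. The ring has a C1-N7 distance of 1.36 Å at the reactant end of the path, and the saddle point has a C1-N7 distance of 1.83 Å at the transition state. The forecast of 1.90 Å for C1-N7 is 0.07 Å longer than the calculated value and counts as a hit.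

And the other breaking bond? The ring has an N6-N9 distance of 1.33 Å at the reactant end of the path, and the saddle point has an N6-N9 distance of 2.16 Å at the transition state. The forecast of 2.05 Å for N6-N9 is 0.11 Å shorter than the calculated value and counts as a hit.

How does the motion divide between them? Of the stretching of the two breaking bonds in the imaginary mode, C1-N7 makes up 79%.

You now need one convention: by bond order is meant the Wiberg bond order in the IAO basis, by charge the IAO charge, at B3LYP-D3(BJ)/def2-SVP. How far have the bonds come? The saddle point has a bond order of 0.50 for C1-N7 at the transition state and a bond order of 0.33 for N6-N9. In the same structure you find a bond order of 1.85 for C1-N8 and a bond order of 2.52 for N9-N7. Set against the two ends of the path, C1-N7 stands at 63% of its change in bond order, and N6-N9 stands at 75% of its change in bond order. The two breaking bonds have made 69% of their change in bond order on average. The blind forecast that the transition state would be central does not hold: the saddle point is late. On the same geometries the more reliable ωB97M-V/def2-TZVP gives this step a reaction energy of +28.7 kcal/mol. ωB97M-V/def2-TZVP also gives this step a barrier of 52.0 kcal/mol, though it may overshoot there.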